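What sits on the reacting atoms can be read from the drawing: `c1cc([S@:4]([CH2:5][CH:1]=[CH2:2])=[O:3])co1>>c1cc([S:4][O:3][CH2:2][CH:1]=[CH2:5])co1`. On the left, S4 carries three groups: O3, the furan ring, bonded through a ring carbon, and the allyl chain, bonded through its methylene end C5. Next to C5 stands C1, and C1 is double-bonded to the terminal carbon C2. S4 is drawn with a defined configuration on the left. On the right it has two neighbours, O3 and the ring carbon, and the configuration mark is gone. The furan ring stays on S4 throughout. C2-O3 forms and C5-S4 breaks. C1-C5 rises to a double bond, while C2-C1 and S4-O3 each drop to a single bond. As drawn, from left to right, this step is a [2,3]-sigmatropic rearrangement of an allylic sulfoxide or selenoxide (the Mislow-Evans type). In the transition state the reacting atoms S4, O3, C2, C1 and C5 form a ring of five atoms.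

What has to be known before anyone can quote "the barrier" of this step? Which kind of energy is meant? From which zero is it counted? Does the height move when the kind of energy changes, and by how much? A height needs a stated zero and a stated kind of energy. Throughout, unless the sentence names something else, read every energy as electronic energy at ωB97M-V/def2-TZVP on geometries from B3LYP-D3(BJ)/def2-SVP in the gas phase and every barrier as measured from the reactant at its lowest located minimum.

On that footing the saddle point carries a barrier of 24.0 kcal/mol at ωB97M-V/def2-TZVP//B3LYP-D3(BJ)/def2-SVP in the gas phase, in electronic energy, above the reactant at its lowest located minimum. What happens to that figure once the vibrations enter at their zero point? The calculation has a barrier of 23.4 kcal/mol at ωB97M-V/def2-TZVP//B3LYP-D3(BJ)/def2-SVP in the gas phase, in electronic energy with zero-point energy, above the reactant at its lowest located minimum. And with the thermal terms of the enthalpy? The same saddle point then stands at a barrier of 22.9 kcal/mol at ωB97M-V/def2-TZVP//B3LYP-D3(BJ)/def2-SVP in the gas phase, in enthalpy, above the reactant at its lowest located minimum. For the method of the geometries, going from electronic energy to enthalpy at B3LYP-D3(BJ)/def2-SVP in the gas phase lowers the barrier, counted from the reactant at its lowest located minimum, by 1.1 kcal/mol.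

Free energy is the next kind to ask about, and its harmonic form comes first. Here the step has a barrier of 24.1 kcal/mol at ωB97M-V/def2-TZVP//B3LYP-D3(BJ)/def2-SVP in the gas phase, in free energy (harmonic, 1 atm), above the reactant at its lowest located minimum. How much hangs on the treatment of the low modes? With those modes handled after Grimme, the saddle point carries a barrier of 23.9 kcal/mol at ωB97M-V/def2-TZVP//B3LYP-D3(BJ)/def2-SVP in the gas phase, in free energy (low modes after Grimme, 1 atm), above the reactant at its lowest located minimum.

One choice remains open: the reference to which a free energy is tied. For a dissolved species, the standard state of a free energy is the fixed concentration at which that free energy is quoted. Does a change of reference from pressure to concentration touch the figures? The harmonic treatment comes to a barrier of 24.1 kcal/mol at ωB97M-V/def2-TZVP//B3LYP-D3(BJ)/def2-SVP in the gas phase, in free energy (harmonic, 1 M), above the reactant at its lowest located minimum. The treatment after Grimme comes to a barrier of 23.9 kcal/mol at ωB97M-V/def2-TZVP//B3LYP-D3(BJ)/def2-SVP in the gas phase, in free energy (low modes after Grimme, 1 M), above the reactant at its lowest located minimum.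

Where does the step lead, once the saddle point is passed? The step has a -1.1 kcal/mol reaction energy at ωB97M-V/def2-TZVP//B3LYP-D3(BJ)/def2-SVP in the gas phase, in electronic energy, between the minima at the two ends of the path. The geometry method finds a -11.1 kcal/mol reaction energy at B3LYP-D3(BJ)/def2-SVP in the gas phase, in electronic energy, between the minima at the two ends of the path. In solution an allylic sulfoxide is as a rule more stable than its sulfenate, so that rearrangement usually runs slightly uphill.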